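Which bonds have to be made and broken in `C1CCC([c:11]2[n:4][n:8][cH:2][n:5][n:10]2)C1.C[C:6]#[CH:3]>>C[C:6]1=[CH:3][C@@H:2]2[N:8]=[N:4][C@@:11]1(C1CCCC1)[N:10]=[N:5]2`? As drawn, from left to right, this step is a Diels-Alder reaction of an azine with an alkyne. Two bonds form, C2-C3 and C11-C6, and none breaks. What are the two molecules? The first, `[cH:2]1[n:8][n:4][c:11](C2CCCC2)[n:10][n:5]1`, is a six-membered ring of two carbons and four nitrogens; you go round it as C11, N4, N8, C2, N5, N10. The second is propyne, `[CH:3]#[C:6]C`, with its triple bond between C3 and C6. What sits at the reacting atoms? C2 carries a hydrogen and C11 a cyclopentyl group, while C3 carries a hydrogen and C6 a methyl group. And what do you get? The product, `C[C:6]1=[CH:3][C@H:2]2[N:5]=[N:10][C@:11]1(C1CCCC1)[N:4]=[N:8]2`, is a bicyclic structure with C2 and C11 as its bridgeheads, joined by three bridges of two atoms each. C3-C6 drops to a double bond. N5-N10 and N8-N4 each rise to a double bond. C2-N5, C2-N8, N10-C11 and N4-C11 each drop to a single bond. Barriers are heights above the separated molecules; one level serves throughout, B3LYP-D3(BJ)/def2-SVP, and the energies are electronic; no structure was relaxed in a solvent model: each such model acts on the gas-phase geometries as they are. For this step a barrier of 15.1 kcal/mol in a conductor-like polarizable continuum model of acetonitrile stands beside one of 16.9 kcal/mol in the SMD (solvation model based on density) continuum model of acetonitrile; the shift with the change of model is +1.8 kcal/mol. Among the steps counted for the class, 182 in all, the shifts centre on a median of +1.8 kcal/mol, with eight of ten inside +1.3 kcal/mol to +2.3 kcal/mol; this step, itself not counted, lies within that span. If a further step of this class is in question, the barrier in the conductor-like model of acetonitrile plus 1.8 kcal/mol serves as the estimate of the one in the SMD model of acetonitrile; the margin that goes with the estimate is 0.5 kcal/mol, the span's greatest distance from the median; that margin is on the change of model alone. Put to this step, the rule gives 15.1 kcal/mol plus 1.8 kcal/mol, or 16.9 kcal/mol: to the tenth the barrier computed in the SMD model of acetonitrile; without the 1.8 kcal/mol of the rule the gap is 1.8 kcal/mol.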